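The nitrile oxide `CC(=O)[C:6]#[N+:4][O-:7]` carries an acetyl group on C6, the carbon end of its three-atom chain C6, N4, O7; N4 bears a formal positive charge and O7 a formal negative one. In the alkene `C/[CH:9]=[CH:2]/C#N` each carbon of the double bond carries one hydrogen and one substituent: a methyl group on C9 and a cyano group on C2, these two groups drawn trans to each other. The reaction as drawn joins the two partners: `CC(=O)[C:6]#[N+:4][O-:7].C/[CH:9]=[CH:2]/C#N>>CC(=O)[C:6]1=[N:4][O:7][C@@H:9](C)[C@@H:2]1C#N`. Reading the product atom by atom, C6 ends up bonded to C2, and O7 ends up bonded to C9. The carbon with the acetyl group thus meets the carbon with the cyano group, and the oxygen end of the chain meets the carbon with the methyl group. Two bonds form in the same step, C6-C2 and O7-C9, and no bond breaks. C6-N4 drops to a double bond, and C2-C9 drops to a single bond. The formal charges on N4 and O7 are absent from the product. The product holds a five-membered ring, with three carbons, one nitrogen and one oxygen in the order C6, N4, O7, C9, C2. Each substituent stays on its carbon, and C9 and C2 each keep one hydrogen and are drawn as stereocentres. At the saddle point the reacting atoms form a ring of five atoms: C6, N4, O7, C9 and C2.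

No structure was relaxed in a solvent: each number there rests on single points at the gas-phase geometries and is set against the gas phase; energies are electronic, at B3LYP-D3(BJ)/def2-SVP, the barrier counted from the complex of the two partners; 0.5 kcal/mol or less counts as about the same. For this cycloaddition the calculation arrives at a barrier of 16.5 kcal/mol in the gas phase. In the conductor-like model acetonitrile lowers the barrier by 1.9 kcal/mol and toluene lowers it by 0.9 kcal/mol. The carbonyl carbon of the acetyl group is bonded to C6 on both sides of the arrow. In SMD acetonitrile lowers the barrier by 1.7 kcal/mol and toluene raises it by 0.1 kcal/mol: the second counts as about the same as in the gas phase. Between the conductor-like model and SMD the barrier differs most for toluene: by 1.0 kcal/mol, SMD's being the higher. The cyano group on C2 is drawn with its triple bond on both sides of the arrow. Charges are IAO charges. The labelled atoms are C6, N4 and O7 of the nitrile oxide and C9 and C2 of the alkene as drawn; at them C6-C2 and O7-C9 form, C6-N4 drops to a double bond and C2-C9 drops to a single bond. The labelled atoms bear 0.20 e less charge, whatever its sign, at the transition state than at the reactant end of the path. Take 100 steps computed alike whose labelled atoms bear over 0.10 e less charge, signs aside, at the transition state: acetonitrile in the conductor-like model lowers the barrier in 31 of them, leaves it about the same in 36 and raises it in 33; this step is among the 31 with the lower barrier; in SMD acetonitrile lowers this step's barrier.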